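In `CC[C:9]#[N+:7][N-:1]C.C=[C:4]=[CH2:5]>>C=[C:4]1[C:9](CC)=[N:7][N:1](C)[CH2:5]1` two bonds have to be made, C9-C4 and N1-C5, and none has to be broken outright: C9-N7 drops from a triple to a double bond, and C4-C5 drops to a single bond. The step drawn here, read from left to right, is a 1,3-dipolar cycloaddition of a nitrile imine to an alkene.

The nitrile imine, `CC[C:9]#[N+:7][N-:1]C`, is an open chain of three heavy atoms at its reacting core, C9, N7 and N1, with a substituent at each end. C9 carries an ethyl group and is joined by a triple bond to N7, which bears the formal positive charge. N7 is joined by a single bond to N1, which bears the formal negative charge and a methyl group. The partner, `C=[C:4]=[CH2:5]`, is allene, a row of three carbons joined by two double bonds. C4 is its central carbon and has no hydrogen; C5 is one of its two terminal methylene carbons. The other terminal methylene carbon carries no label, and its double bond to C4 appears on both sides of the reaction as drawn. The pairing of the ends is therefore specific: the carbon end of the chain, C9, goes to the central carbon C4, and the nitrogen end, N1, goes to the terminal carbon C5.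

The product, `C=[C:4]1[CH2:5][N:1](C)[N:7]=[C:9]1CC`, has a new five-membered ring made up of C4, C9, N7, N1 and C5, and it carries no formal charges. In that ring C9 bears the ethyl group, N1 the methyl group and C5 two hydrogens, while C4 bears an exocyclic methylene group.

Electronic energies in the gas phase, barriers from the separated molecules; both levels on geometries from B3LYP-D3(BJ)/def2-SVP. 9.2 kcal/mol at M06-2X/def2-TZVP, 8.2 kcal/mol at ωB97M-V/def2-TZVP: this step's barrier moves by -1.0 kcal/mol between the two. The 173 steps of its class computed alike show -1.2 kcal/mol in the median for that change, eight of ten between -1.7 kcal/mol and -0.7 kcal/mol: this step lies inside that span. In eight of ten or more of these steps the class's median, added to the barrier at M06-2X/def2-TZVP, gave the barrier at ωB97M-V/def2-TZVP to within 0.5 kcal/mol: on a next step of the class computed alike allow for that much. For this step too the sum came within the allowance: 8.0 kcal/mol, 0.2 kcal/mol from its barrier at ωB97M-V/def2-TZVP; taken as it is, the barrier at M06-2X/def2-TZVP misses that at ωB97M-V/def2-TZVP by 1.0 kcal/mol; this step is one of the 173 steps counted.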